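What has to be known at the outset is plain: which atoms are joined to which at the reactant end of the path. The step runs `CC[C@@H:8](C(C)(C)C)[C:1](=O)[CH:7]=[N+:9]=[N-:6]>>CC[C@@H:8](C(C)(C)C)[CH:7]=[C:1]=O.[N:9]#[N:6]`. The step drawn here, read from left to right, is a Wolff rearrangement.

Read the left side atom by atom. C1 is a carbonyl carbon, and it is bonded to C8 on one side and to C7 on the other. C8 carries an ethyl group, a tert-butyl group and one hydrogen. C7 carries one hydrogen and a chain of two nitrogens, N9 and then N6, with a positive formal charge on N9 and a negative formal charge on N6. On the right side the same atoms are joined differently. C8 is bonded to C7, C7 is doubly bonded to C1, C1 keeps its oxygen, and N9 and N6 stand apart as a nitrogen molecule with a triple bond.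

The drawing therefore fixes a list of demands. C8-C7 forms, while C8-C1 breaks and C7-N9 breaks: one bond forms and two break. Alongside these, C1-C7 rises to a double bond and N9-N6 rises to a triple bond.

That list says what must happen and leaves open everything a drawing cannot tell. How high does the path climb? Where along it does the transition state lie? Do C7-N9, C8-C1 and C8-C7 change together, or one after the other? Each of these needs a number, and the structures supply none.

Two conventions come next. Unless something else is named, an energy here is an electronic energy at B3LYP-D3(BJ)/def2-SVP in the gas phase, and a barrier is counted from the minimum at the reactant end of the path. The charges are IAO charges and the bond orders are of Wiberg's kind, in the IAO basis.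

The three bonds to watch are C8-C7, C8-C1 and C7-N9, and at any point of the path a careful reader wants the length and the bond order of each, next to the energy. 2% into the stretch of the path in which the bonds change, the electronic energy at B3LYP-D3(BJ)/def2-SVP in the gas phase stands at 17.7 kcal/mol above the minimum at the reactant end of the path; C8-C7 is 2.55 Å long (bond order 0.01), C8-C1 is 1.55 Å long (0.94), C7-N9 is 1.51 Å long (1.12).

The next thing to locate is the top of the climb, and its place on the path and its height are two separate facts that deserve separate answers. The transition state comes at 36% of the stretch of the path in which the bonds change. Judged by how far the bond changes have come, the transition state is early.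

Its height comes next. The climb comes out as a barrier of 42.6 kcal/mol in electronic energy above the minimum at the reactant end of the path at B3LYP-D3(BJ)/def2-SVP in the gas phase. A second calculation of the energy gives a barrier of 32.8 kcal/mol in electronic energy above the minimum at the reactant end of the path at ωB97M-V/def2-TZVP//B3LYP-D3(BJ)/def2-SVP in the gas phase.

A height leaves one matter open at the top: how do the bonds stand against each other there? C7-N9 is further along than C8-C7 at the transition state, and C7-N9 is further along than C8-C1 at the transition state.

Then the same quantities need reading once more, at a point beyond the top: how C8 stands between C1 and C7, and what still joins C7 to N9. 49% into the stretch of the path in which the bonds change, the electronic energy at B3LYP-D3(BJ)/def2-SVP in the gas phase stands at 41.4 kcal/mol above the minimum at the reactant end of the path; C8-C7 is 2.11 Å long (bond order 0.29), C8-C1 is 1.66 Å long (0.68), C7-N9 is 2.41 Å long (0.09). The point at 49% of that stretch is not the path's end: its energy stands 64.5 kcal/mol above the minimum at the product end of the path. The calculation finds a reaction energy in electronic energy between the minima at the two ends of the path at B3LYP-D3(BJ)/def2-SVP in the gas phase that comes to -23.1 kcal/mol.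

Do the bonds change together, or one after the other? Along the path the bonds change in one stage. Along the path C8-C7 lags behind C7-N9, and along the path C7-N9 changes before C8-C1. What remains to read is where each bond stands along the path: C7-N9 reaches half of its change at 16% of the stretch of the path in which the bonds change; C8-C7 reaches half of its change at 65% of that stretch; C8-C1 reaches half of its change at 61% of that stretch. This step's reaction energy is better taken from ωB97M-V/def2-TZVP, which on the same geometries gives -33.5 kcal/mol.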